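Which groups sit at the reacting atoms of `C[C@:5]1(CC#N)[CH:9]=[CH:6][O:8]1>>C/[C:5](CC#N)=[CH:9]/[CH:6]=[O:8]`? C5 carries a methyl group and a cyanomethyl group. C9 and C6 each carry one hydrogen, and O8 carries no substituent.

The step drawn here, read from left to right, is a four-electron ring opening of a 2H-oxete.

What is the reactant? It is a four-membered ring of C5, C9, C6 and O8, with a double bond between C9 and C6. C5 is its one stereocentre.

What is the product? It is an open chain, an unsaturated aldehyde with C6 as the aldehyde carbon, and it has no stereocentre.

Which bonds change? O8-C5 breaks. C6-C9 drops to a single bond. C9-C5 rises to a double bond, and O8-C6 rises to a double bond.

Each barrier stands above the reactant at its lowest located minimum; nothing was optimised in a solvent model: the gas-phase geometries are kept, and the energy in such a model is computed on them as they are; the level is B3LYP-D3(BJ)/def2-SVP throughout, and the kind of energy is electronic.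

From a conductor-like polarizable continuum model of acetonitrile to the SMD (solvation model based on density) continuum model of acetonitrile this step's barrier goes from 24.5 kcal/mol to 24.7 kcal/mol: a change of +0.2 kcal/mol.

With 318 steps of this class counted, the shifts centre on a median of +0.3 kcal/mol, with eight of ten inside +0.1 kcal/mol to +0.5 kcal/mol; this step is one of the counted; it lies within that span.

When a further step of the class is taken up, add 0.3 kcal/mol to its barrier in the conductor-like model of acetonitrile to estimate the one in the SMD model of acetonitrile; the margin that goes with the estimate is 0.2 kcal/mol, the farthest that the span runs from its median; the margin takes up the spread of the shift: how near a continuum model comes to a real solvent is another matter; more than half of the median shift is margin here (0.2 kcal/mol of 0.3 kcal/mol): the direction carries to a further step, the size much less so.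

With this step's own numbers the rule reads 24.5 kcal/mol plus 0.3 kcal/mol, or 24.8 kcal/mol; the barrier computed in the SMD model of acetonitrile is 24.7 kcal/mol, and that leaves 0.1 kcal/mol, inside the margin; with nothing added the gap would be 0.2 kcal/mol.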